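`N#CC[N:7]=[N+:9]=[N-:3].NC(=O)[CH:4]=[CH2:6]`

The bonds to be made are N7-C4 and N3-C6, and both can be read off the reaction as drawn: `N#CC[N:7]=[N+:9]=[N-:3].NC(=O)[CH:4]=[CH2:6]>>N#CC[N:7]1[N:9]=[N:3][CH2:6][C@H:4]1C(N)=O`. As drawn, from left to right, this step is a 1,3-dipolar cycloaddition of an azide to an alkene. The left side holds two separate molecules. One is cyanomethyl azide, `N#CC[N:7]=[N+:9]=[N-:3]`, with a chain of three nitrogen atoms: N7 carries the cyanomethyl group, N9 is the central atom with a formal positive charge, and N3 is the terminal atom with a formal negative charge. The other is acrylamide, `[CH2:6]=[CH:4]C(N)=O`, whose carbon-carbon double bond C4-C6 has the primary amide group on C4 and a methylene end at C6. The right side holds one molecule, the triazoline `N#CC[N:7]1[N:9]=[N:3][CH2:6][C@H:4]1C(N)=O`, with a five-membered ring made up of N7, N9, N3, C6 and C4. The new bond N7-C4 joins the nitrogen bearing the cyanomethyl group to the carbon bearing the amide group. The new bond N3-C6 joins the terminal nitrogen to the methylene end. N7-N9 drops to a single bond, and C4-C6 drops to a single bond. Neither N9 nor N3 carries a formal charge in the product. C4 is a stereocentre with one hydrogen, and the product is drawn with a single configuration there. Geometries, harmonic frequencies and energies are all computed at B3LYP-D3(BJ)/def2-SVP in the gas phase; throughout this class two molecules become one; both reaction energies are taken between the separate, relaxed molecules of the two sides, the reactant side's energy being taken off the product side's; each species counts as an ideal gas at 1 atm, 298.15 K. This step's reaction energy is -30.9 kcal/mol in electronic energy and -13.1 kcal/mol in free energy: a correction of +17.8 kcal/mol. +14.7 kcal/mol is the entropy term by itself: two freely moving molecules have become one, which trades translation and rotation for vibration; beside the entropy term stands +3.1 kcal/mol of zero-point energy and thermal enthalpy. Class aside, over 22,021 computed steps in which two molecules become one, none larger than 28 non-hydrogen atoms, the median of the corrections is +18.1 kcal/mol and four in five fall between +16.1 kcal/mol and +19.7 kcal/mol; where no class is known, add 18.1 kcal/mol to the electronic reaction energy and keep a margin of 2.0 kcal/mol. That margin comes from the classes counted, most of them cycloadditions, and does not hold for every class: many steps that join two molecules add only about 15 kcal/mol. The 636 steps counted for this class have their median correction at +17.5 kcal/mol, and four in five of the corrections lie between +16.6 kcal/mol and +18.5 kcal/mol; the step told here stands inside that range. The reaction energy in free energy of a further step of this class is estimated by its electronic reaction energy plus 17.5 kcal/mol, the margin being 1.0 kcal/mol (how far that range reaches from its median); such a margin covers the correction alone and says nothing of how accurate either reaction energy is. On this step, by the count of molecules alone, -30.9 kcal/mol plus 18.1 kcal/mol gives -12.8 kcal/mol, 0.3 kcal/mol from the computed -13.1 kcal/mol: inside the count's margin of 2.0 kcal/mol. The class's rule, worked likewise: -30.9 kcal/mol plus 17.5 kcal/mol gives -13.4 kcal/mol, 0.3 kcal/mol from the computed -13.1 kcal/mol, inside the class's margin of 1.0 kcal/mol; of the two rules neither lands nearer.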